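What can be read off the drawing before any energy is asked for? The diene `[CH2:8]=[CH:7]/[CH:5]=[CH:2]/C1CC1` carries a cyclopropyl ring on C2 and ends in an unsubstituted methylene group at C8. The alkene `[CH2:3]=[CH:1][N+](=O)[O-]` bears a nitro group on C1, and C3 is a plain methylene end. Two bonds form, C2-C1 and C8-C3, so a cyclohexene closes with the nitro group and the cyclopropyl group on neighbouring ring carbons. C7-C5 rises to a double bond, while C8-C7, C5-C2 and C3-C1 each drop to a single bond. At the saddle point the reacting atoms form a ring of six atoms, and the approach is exo.

How high would one put the climb from this alone? The forecaster reasoned that the nitro group pulls down the empty orbital of the alkene, so that the barrier should lie below that of an unactivated pair. It thought the cyclopropyl group would help a little as a donor. The forecaster expected the reaction energy to be strongly negative, since it reasoned that two pi bonds are traded for two sigma bonds.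

A number needs its convention: what follows is electronic energy at ωB97M-V/def2-TZVP on geometries from B3LYP-D3(BJ)/def2-SVP in the gas phase wherever nothing else is named, with each barrier counted from the separated molecules. For this saddle point the calculation finds a barrier of 14.4 kcal/mol in electronic energy above the separated molecules at ωB97M-V/def2-TZVP//B3LYP-D3(BJ)/def2-SVP in the gas phase. On the height of the climb, the blind forecast of 19.0 kcal/mol for the barrier in electronic energy above the separated molecules at ωB97M-V/def2-TZVP//B3LYP-D3(BJ)/def2-SVP in the gas phase came out 4.6 kcal/mol too high. The blind forecast of -41.0 kcal/mol for the reaction energy in electronic energy between the separate, relaxed molecules of the two sides at ωB97M-V/def2-TZVP//B3LYP-D3(BJ)/def2-SVP in the gas phase came out 9.4 kcal/mol too high.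

What does the same saddle point cost in other kinds of energy? With vibrations counted at their lowest level it becomes a barrier of 16.5 kcal/mol in electronic energy with zero-point energy above the separated molecules at ωB97M-V/def2-TZVP//B3LYP-D3(BJ)/def2-SVP in the gas phase. Next comes a barrier of 15.7 kcal/mol in enthalpy above the separated molecules at ωB97M-V/def2-TZVP//B3LYP-D3(BJ)/def2-SVP in the gas phase. The free energy then stands as a barrier of 29.6 kcal/mol in free energy (harmonic, 1 atm) above the separated molecules at ωB97M-V/def2-TZVP//B3LYP-D3(BJ)/def2-SVP in the gas phase. The standard state of a free energy for dissolved species is a fixed concentration of one mole per litre for each of them, in place of a fixed gas pressure. On that footing the computed value is a barrier of 27.7 kcal/mol in free energy (harmonic, 1 M) above the separated molecules at ωB97M-V/def2-TZVP//B3LYP-D3(BJ)/def2-SVP in the gas phase. Treating the soft vibrations differently leaves a barrier of 28.4 kcal/mol in free energy (low modes after Grimme, 1 M) above the separated molecules at ωB97M-V/def2-TZVP//B3LYP-D3(BJ)/def2-SVP in the gas phase.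

And what do other levels say on the same geometries? Side by side, the barrier in electronic energy above the separated molecules in the gas phase, always with the saddle point and the minima on both sides as optimised at B3LYP-D3(BJ)/def2-SVP, comes to 5.0 kcal/mol at B3LYP-D3(BJ)/def2-SVP, 9.5 kcal/mol at B3LYP-D3(BJ)/def2-TZVP, 3.5 kcal/mol at PBE0-D3(BJ)/def2-SVP, 11.5 kcal/mol at ωB97X-D/6-311+G(d,p) and 14.4 kcal/mol at ωB97M-V/def2-TZVP. Last, the surroundings: going from the gas phase to the SMD (solvation model based on density) continuum model of acetonitrile at B3LYP-D3(BJ)/def2-SVP, in electronic energy, moves the barrier, counted from the separated molecules, by 0.2 kcal/mol, which counts as about the same, and going from the gas phase to the SMD (solvation model based on density) continuum model of toluene at B3LYP-D3(BJ)/def2-SVP, in electronic energy, moves the barrier, counted from the separated molecules, by 0.3 kcal/mol, which counts as about the same.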